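Bonds to account for in `Cl[C:2]#[N+:9][O-:6].C[C:8](C)=[S:3]>>C[C:8]1(C)[O:6][N:9]=[C:2](Cl)[S:3]1`: two new ones, C2-S3 and O6-C8, and none broken outright. The other three pairs of reacting atoms stay bonded to each other from left to right. C2-N9 is a triple bond as drawn on the left and a double bond as drawn on the right. S3-C8 drops to a single bond. O6-N9 is drawn as a single bond on both sides, so the drawings give it no change at all.

Who is who. `[O-:6][N+:9]#[C:2]Cl` is the nitrile oxide: a short chain of chlorine, C2, N9 and O6, with a formal plus charge on N9 and a formal minus charge on O6. `C[C:8](C)=[S:3]` holds the thiocarbonyl group, with S3 double-bonded to C8. The step drawn here, read from left to right, is a 1,3-dipolar cycloaddition of a nitrile oxide to a thiocarbonyl group.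

Now the step itself, atom by atom, with what each reacting atom bears. C2 carries the chlorine, and the chlorine is still on C2 in the product. On the left C2 has just two neighbours, the chlorine and N9; on the right it has three, with S3 as the new one. N9 sits between C2 and O6 on both sides and bears no group of its own. O6 is the end of the chain, and on the right it is bonded to both N9 and C8. S3 is the end of the thiocarbonyl group, and on the right it is bonded to both C8 and C2. C8 bears two methyl groups, and both are still there in the product, where C8 has four neighbours: the two methyl carbons, S3 and O6. None of the five reacting atoms carries a hydrogen.

So the carbon end of the nitrile oxide goes to sulfur and the oxygen end goes to carbon. The product `C[C:8]1(C)[O:6][N:9]=[C:2](Cl)[S:3]1` is a five-membered ring, running O6, N9, C2, S3, C8 and back to O6, and it is drawn with no formal charges. At the saddle point, the reacting atoms form a ring of five atoms.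

Counted from the complex of the two partners, the energies are electronic, at B3LYP-D3(BJ)/def2-SVP in the gas phase; how far a bond has come is measured by the share made of its change in Wiberg bond order from end to end of the path. 5.4 kcal/mol up to the saddle point, -41.5 kcal/mol from end to end of the path. The saddle point has C2-S3 at 2.55 Å (bond order 0.21) and O6-C8 at 2.44 Å (bond order 0.16). The 64 steps of its class, computed alike, have a median of 23% for how far the two forming bonds have come at the saddle point, and eight of ten lie between 18% and 24%; here it is 18% on the mean: this step lies at the lower edge of that span, within a point of its end. These steps split at their median reaction energy, -35.4 kcal/mol: the more downhill half has its saddle points at a median of 20%, the other half at 24%: in this class the bonds have come less far at the saddle points of the more downhill steps; this step is of the more downhill half. Its class beside two others computed alike, in the order of their median reaction energies; each gives that median and the median of how far the bonds have come at the saddle points: this step's own class, 64 steps: -35.4 kcal/mol, 23%; 50 steps of the kind a 1,3-dipolar cycloaddition of a nitrile oxide to a carbonyl group: -28.4 kcal/mol, 30%; 701 steps of the kind an electrocyclic ring opening of a cyclobutenone to a vinylketene: -1.1 kcal/mol, 59%. On a next step of this step's class allow for 5 points to either side of the class's median: eight of ten or more of its steps lie within that; less far the more downhill that next step is. For steps of this kind the more reliable ωB97M-V/def2-TZVP puts the reaction energy about 10 kcal/mol lower than B3LYP-D3(BJ)/def2-SVP does, which would make it about -52 kcal/mol for this step. At ωB97M-V/def2-TZVP the median reaction energy for this step's class would be about -45 kcal/mol in place of -35.4 kcal/mol. At ωB97M-V/def2-TZVP the median reaction energy for the 1,3-dipolar cycloaddition of a nitrile oxide to a carbonyl group would be about -38 kcal/mol in place of -28.4 kcal/mol.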